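Bonds in play for `C[N:7]=[C:10]=[N:5]C(F)(F)F.[O:1]=[CH:6][OH:8]>>C/[N:7]=[C:10](/[NH:5]C(F)(F)F)[O:1][CH:6]=[O:8]`: N5-H8 and C10-O1 form, O8-H8 breaks. The step drawn here, read from left to right, is an addition of a carboxylic acid to a carbodiimide over a ring of six, giving the O-acylisourea.

Reading the drawing: H8 leaves O8 of the acid and lands on N5, the nitrogen carrying the trifluoromethyl group, while O1 attaches to C10, the carbon between the two nitrogens. On the acid side, O1-C6 drops to a single bond and C6-O8 rises to a double bond; on the other side, N5-C10 drops to a single bond. Open questions for later me: how high is the saddle point, and what happens to that height when the kind of energy, the level or the medium changes?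

For my own reference, unless something else is named, barriers are counted from the complex of the two partners and given in electronic energy, in the gas phase, at ωB97M-V/def2-TZVP//B3LYP-D3(BJ)/def2-SVP. The step then has a barrier of 19.6 kcal/mol above the complex of the two partners, in electronic energy at ωB97M-V/def2-TZVP//B3LYP-D3(BJ)/def2-SVP in the gas phase.

Now the kinds of energy, starting from that bare electronic number. Next comes a barrier of 16.9 kcal/mol above the complex of the two partners, in electronic energy with zero-point energy at ωB97M-V/def2-TZVP//B3LYP-D3(BJ)/def2-SVP in the gas phase. Enthalpy is the following entry. The enthalpy of activation is the heat needed at constant pressure to go from the starting minimum to the saddle point. Here the step has a barrier of 16.3 kcal/mol above the complex of the two partners, in enthalpy at ωB97M-V/def2-TZVP//B3LYP-D3(BJ)/def2-SVP in the gas phase. Free energy has several versions to keep apart. The harmonic treatment gives a barrier of 18.1 kcal/mol above the complex of the two partners, in free energy (harmonic, 1 atm) at ωB97M-V/def2-TZVP//B3LYP-D3(BJ)/def2-SVP in the gas phase, and switching the standard state gives a barrier of 18.1 kcal/mol above the complex of the two partners, in free energy (harmonic, 1 M) at ωB97M-V/def2-TZVP//B3LYP-D3(BJ)/def2-SVP in the gas phase. With low modes after Grimme comes a barrier of 17.8 kcal/mol above the complex of the two partners, in free energy (low modes after Grimme, 1 atm) at ωB97M-V/def2-TZVP//B3LYP-D3(BJ)/def2-SVP in the gas phase, and the other standard state gives a barrier of 17.8 kcal/mol above the complex of the two partners, in free energy (low modes after Grimme, 1 M) at ωB97M-V/def2-TZVP//B3LYP-D3(BJ)/def2-SVP in the gas phase. Same ladder at the geometry's own level: at B3LYP-D3(BJ)/def2-SVP in the gas phase, enthalpy in place of electronic energy lowers the barrier, counted from the complex of the two partners, by 3.3 kcal/mol, and at B3LYP-D3(BJ)/def2-SVP in the gas phase, free energy (harmonic, 1 atm) in place of electronic energy lowers the barrier, counted from the complex of the two partners, by 1.5 kcal/mol.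

Now keep the geometries and swap the method. On the geometries optimised at B3LYP-D3(BJ)/def2-SVP, the saddle point's and those of the minima on both sides, the barrier in electronic energy above the complex of the two partners in the gas phase comes to 17.1 kcal/mol at B3LYP-D3(BJ)/def2-SVP, 17.4 kcal/mol at B3LYP-D3(BJ)/6-31G(d), 20.5 kcal/mol at ωB97X-D/def2-TZVP and 19.6 kcal/mol at ωB97M-V/def2-TZVP. Measured against the geometry's own level, in electronic energy in the gas phase, the change from B3LYP-D3(BJ)/def2-SVP to B3LYP-D3(BJ)/6-31G(d)//B3LYP-D3(BJ)/def2-SVP moves the barrier, counted from the complex of the two partners, by 0.3 kcal/mol: the two values count as about the same. Against that same reference, in electronic energy in the gas phase, the change from B3LYP-D3(BJ)/def2-SVP to ωB97X-D/def2-TZVP//B3LYP-D3(BJ)/def2-SVP raises the barrier, counted from the complex of the two partners, by 3.4 kcal/mol.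

Does a continuum solvent move the number? For acetonitrile there are two models: going from the gas phase to a conductor-like polarizable continuum model of acetonitrile at B3LYP-D3(BJ)/def2-SVP, in electronic energy, moves the barrier, counted from the complex of the two partners, by 0.3 kcal/mol: the two values count as about the same, and going from the gas phase to the SMD (solvation model based on density) continuum model of acetonitrile at B3LYP-D3(BJ)/def2-SVP, in electronic energy, moves the barrier, counted from the complex of the two partners, by 0.8 kcal/mol: the two values count as about the same. Toluene gets the same pair: going from the gas phase to a conductor-like polarizable continuum model of toluene at B3LYP-D3(BJ)/def2-SVP, in electronic energy, moves the barrier, counted from the complex of the two partners, by 0.2 kcal/mol: the two values count as about the same, and going from the gas phase to the SMD (solvation model based on density) continuum model of toluene at B3LYP-D3(BJ)/def2-SVP, in electronic energy, moves the barrier, counted from the complex of the two partners, by 1.0 kcal/mol: the two values count as about the same.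

Where does the step lead? The path ends at `C/N=C(/NC(F)(F)F)OC=O`. It shows a -2.7 kcal/mol reaction energy between the minima at the two ends of the path, in electronic energy at B3LYP-D3(BJ)/def2-SVP in the gas phase. The step also has a -3.9 kcal/mol reaction energy between the minima at the two ends of the path, in electronic energy at ωB97M-V/def2-TZVP//B3LYP-D3(BJ)/def2-SVP in the gas phase.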